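This case starts from a short chain with a different group at each end. The reaction as drawn is `C[Si](C)(C)O[CH2:6][CH2:3][Se@@:7](C)=[O:1]>>C[Se:7][OH:1].C[Si](C)(C)O[CH:6]=[CH2:3]`. Three structures are in play, one on the left and two on the right. Se7 bears a methyl group and the doubly bonded O1, and it is joined to the methylene carbon C3. C3 is joined to C6, and C6 carries H6 and the oxygen that links it to the trimethylsilyl group. O1 lies one bond from Se7, and C6 lies two bonds from it. On the left the selenium centre is drawn with a defined configuration; on the right it carries none.

The step drawn here, read from left to right, is a selenoxide syn elimination.

Reading the two sides against each other, one bond forms and two break: H6-O1 forms, H6-C6 breaks and C3-Se7 breaks. The methyl group and O1 both stay on Se7, Se7-O1 drops to a single bond, and O1 now carries the former H6, which gives `C[Se:7][OH:1]`. The trimethylsilyl group and its oxygen stay on C6, and C6-C3 rises to a double bond, which gives `[CH2:3]=[CH:6]O[Si](C)(C)C`. H6 thus moves within the one molecule, from C6 to O1, and no outside partner is drawn.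

What the structures cannot show is the cost of this transfer. Energies and bond orders come from the calculation. Unless something else is named, an energy here is an electronic energy at B3LYP-D3(BJ)/def2-SVP in the gas phase, and a barrier is counted from the minimum at the reactant end of the path. By bond order is meant the Wiberg bond order in the IAO basis, by charge the IAO charge. Along the path the bonds change in one stage.

Where along the path does the transition state lie? The transition state lies at 51% of the stretch of the path in which the bonds change. How far have the forming and breaking bonds moved there? The three forming and breaking bonds have made 46% of their change in bond order at the transition state, on average: by that measure (under 40% early, over 60% late) it is central; where it lies on the way, in per cent of the stretch, is another measure. How high is the climb to it? The calculation gives a barrier of 22.0 kcal/mol in electronic energy above the minimum at the reactant end of the path at B3LYP-D3(BJ)/def2-SVP in the gas phase. Beside it stands a barrier of 30.4 kcal/mol in electronic energy above the minimum at the reactant end of the path at ωB97M-V/def2-TZVP//B3LYP-D3(BJ)/def2-SVP in the gas phase.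

Take H6 and Se7, the two atoms whose bonds to carbon break. 50% into the stretch of the path in which the bonds change, the electronic energy at B3LYP-D3(BJ)/def2-SVP in the gas phase stands at 21.9 kcal/mol above the minimum at the reactant end of the path; H6-O1 is 1.37 Å long (bond order 0.33), H6-C6 is 1.26 Å long (0.56), C3-Se7 is 2.52 Å long (0.47).

Then O1 and C3 come into view: O1 as the new partner of H6, C3 as the carbon that parts from Se7. 95% into that stretch the energy stands at 3.2 kcal/mol; H6-O1 is 0.98 Å long (bond order 0.80), H6-C6 is 1.90 Å long (0.06), C3-Se7 is 2.78 Å long (0.09). At 95% of that stretch the path is not yet at its end: the energy there lies 12.2 kcal/mol above the minimum at the product end of the path. For the step as a whole the calculation arrives at a -9.0 kcal/mol reaction energy in electronic energy between the minima at the two ends of the path at B3LYP-D3(BJ)/def2-SVP in the gas phase.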